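Start with the groups on and next to the reacting atoms in `COC(=O)[C@@]1(CO)C[C@@H:3]2[C:9](=O)[O:4][C@H:1]1[CH:8]=[CH:5]2>>O=[C:9]=[O:4].COC(=O)[C@@]1(CO)C[CH:3]=[CH:5][CH:8]=[CH:1]1`. As drawn, from left to right, this step is a retro-Diels-Alder loss of carbon dioxide from the bicyclic adduct of a 2-pyrone and an alkene. C1 carries one hydrogen and the ring oxygen O4. On one side it is joined to the alkene carbon C8, and on the other to the ring carbon that bears both a methyl ester and a hydroxymethyl group. C3 carries one hydrogen and the carbonyl carbon C9. It is joined to the alkene carbon C5 and to a ring methylene group, and that methylene group is bonded to the carbon with the two substituents. C3 and C1 are the two bridgeheads of the reactant, linked by three bridges of two atoms each. One bridge is C9 with O4, one is C5 with C8, and one is the methylene group with the substituted carbon. The product side holds two molecules. One is carbon dioxide, with C9 between O4 and the carbonyl oxygen. The other is a six-membered ring of carbon atoms with two double bonds, which still carries the methyl ester and the hydroxymethyl group on one ring carbon. Two bonds break: C3-C9 and C1-O4. No new link joins atoms that were apart in the reactant. Bonds already present change instead. C3-C5 rises to a double bond, and C8-C1 rises to a double bond. C5-C8 drops to a single bond. O4-C9 rises to a double bond. The geometries come from B3LYP-D3(BJ)/def2-SVP and stay the same at both levels; electronic energies in the gas phase are used throughout; each reaction energy is taken between the separate, relaxed molecules of the two sides. At B3LYP/def2-SVP this step's reaction energy is -9.4 kcal/mol; at B3LYP-D3(BJ)/def2-SVP it is -3.0 kcal/mol: the reaction energy shifts by +6.4 kcal/mol. Within the class, over 384 counted steps, the shift has its median at +6.2 kcal/mol; +5.5 kcal/mol to +7.2 kcal/mol holds eight of ten; this step, one of those counted, lies inside that span. As to a further step of the class, the reaction energy at B3LYP-D3(BJ)/def2-SVP is estimated as the one at B3LYP/def2-SVP plus 6.2 kcal/mol, give or take 1.0 kcal/mol (how far the span above reaches from its median); the margin tells how well the one level can stand in for the other in this class, not how accurate either is. For this step the rule yields -9.4 kcal/mol plus 6.2 kcal/mol, that is -3.2 kcal/mol; the value computed at B3LYP-D3(BJ)/def2-SVP is -3.0 kcal/mol; the difference, 0.2 kcal/mol, is inside the margin.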